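The reaction as drawn is `C/[N:4]=[C:3](C)/[CH:5]=[C:9](/C)[O:6][C:7](=O)c1ccncc1>>C[N:4](/[C:3](C)=[CH:5]\[C:9](C)=[O:6])[C:7](=O)c1ccncc1`. Methyl groups sit on three of the reacting atoms: N4, C3 and C9. C5 carries one hydrogen and no other substituent. C7 is the carbonyl carbon of an acyl group; besides its carbonyl oxygen it bears a six-membered ring of five carbons and one nitrogen, joined through the ring carbon opposite the ring nitrogen, and in the reactant it is also bonded to O6.

Reading along the chain of the reactant `C/[N:4]=[C:3](C)/[CH:5]=[C:9](/C)[O:6][C:7](=O)c1ccncc1`, N4 is doubly bonded to C3, C3 singly to C5, C5 doubly to C9, C9 singly to O6, and O6 singly to C7. The reactant is thus an imine joined through C3-C5 to an enol ester. In the product `C[C:9](=[O:6])/[CH:5]=[C:3](/C)[N:4](C)[C:7](=O)c1ccncc1` the same chain carries its double bonds elsewhere: C3-C5 and C9-O6 are double, while N4-C3 and C5-C9 are single. O6 is now a ketone oxygen on C9, and N4 bears three carbons: its methyl group, C3 and C7. The product is an amide whose nitrogen stands on a carbon-carbon double bond.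

What the two drawings require is a transfer of the acyl group from O6 to N4, two atoms joined through C3, C5 and C9. C7 keeps its carbonyl oxygen and its six-membered ring and exchanges O6 for N4. That ring and the three methyl groups stand outside the bonds that change.

Energies are electronic, at B3LYP-D3(BJ)/def2-SVP; the barrier is counted from the minimum at the reactant end of the path; each number in a solvent rests on single points at the gas-phase geometries and is set against the gas phase; 0.5 kcal/mol or less counts as about the same. For this step the calculation finds a barrier of 5.2 kcal/mol in the gas phase. For acetonitrile, the conductor-like model lowers the barrier by 2.8 kcal/mol; SMD lowers it by 2.6 kcal/mol. For toluene, the conductor-like model lowers the barrier by 1.5 kcal/mol; SMD lowers it by 1.4 kcal/mol. Acetonitrile leaves the barrier 1.3 kcal/mol below where toluene leaves it, both in the conductor-like model. The charges are IAO charges. The labelled atoms are the imine nitrogen N4, the chain carbons C3, C5 and C9, the ester oxygen O6 and the acyl carbon C7, and at them N4-C7 forms, O6-C7 breaks, C3-C5 and C9-O6 rise to double bonds, and N4-C3 and C5-C9 drop to single bonds. At the transition state the labelled atoms bear about as much charge, signs aside, as at the reactant end of the path: within 0.10 e. In every 100 of the 8,461 steps computed alike whose labelled atoms bear about as much charge, signs aside, at the transition state, within 0.10 e, acetonitrile in the conductor-like model lowers the barrier in 54, raises it in 13 and leaves it about the same in 33: this step belongs to the 54 with the lower barrier; in SMD acetonitrile lowers this step's barrier.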